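I drew `FC(F)(F)c1ccc([N:6]=[N+:3]=[N-:1])cc1.FC(F)(F)OC[C:9]#[CH:5]>>FC(F)(F)OC[c:9]1[n:1][n:3][n:6](-c2ccc(C(F)(F)F)cc2)[cH:5]1`: how high is its barrier, and what does the transition state look like?

The forecaster reasoned from these structures alone that no catalyst would help, so the barrier should be set by the electronic match of the two molecules. We will follow that line of thought and then set the calculation beside it, item by item. As drawn, from left to right, this step is a 1,3-dipolar cycloaddition of an azide to an alkyne. Partner A is `[N-:1]=[N+:3]=[N:6]c1ccc(C(F)(F)F)cc1`, which bears N1, N3 and N6, and partner B is `[CH:5]#[C:9]COC(F)(F)F`, which bears C5 and C9.

Let us read the drawing atom by atom, as you would with a pencil. N6 is the azide nitrogen attached to the benzene ring, N3 is the central nitrogen and N1 is the far end of the chain. The benzene ring carries a trifluoromethyl group opposite the azide. C5 is the alkyne carbon that bears the hydrogen. C9 is the other alkyne carbon, and it bears a methylene group that leads through oxygen to a second trifluoromethyl group. Two bonds form: N6-C5 and N1-C9. The product is a five-membered ring of three nitrogens and two carbons. The benzene ring stays on N6 and the methylene group stays on C9, so the two substituents end up on ring atoms that are not neighbours.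

To the forecaster, the trifluoromethyl group on partner A would lower its frontier orbitals and make it a better electron acceptor. The forecaster judged that the group on partner B would be mildly withdrawing, so that partner B would be no strong donor. It concluded that neither partner would be strongly activated toward the other. It reasoned that the barrier should come mainly from distorting the linear azide and the linear alkyne toward their bent product shapes. It expected that barrier to sit somewhat above that of a plain phenyl azide with a plain alkyl alkyne, because the groups on both sides should slightly worsen the match.

The forecaster expected the two forming bonds to be similar but unequal. It reasoned that the contact of N1 with C9 was the electronically favoured one. N1-C9 should therefore be the shorter of the two, and N6-C5 should lag a little. The forecaster concluded that the reactants would have bent only partway, so that the transition state should lie early.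

Now to the calculation. Unless something else is named, barriers are counted from the complex of the two partners and given in electronic energy, in the gas phase, at ωB97M-V/def2-TZVP//B3LYP-D3(BJ)/def2-SVP.

We begin with the frontier orbitals, partner by partner. Partner A has the HOMO of partner A at -6.8 eV at B3LYP-D3(BJ)/def2-SVP and the LUMO of partner A at -1.7 eV at B3LYP-D3(BJ)/def2-SVP. Partner B has the HOMO of partner B at -8.0 eV at B3LYP-D3(BJ)/def2-SVP and the LUMO of partner B at 0.0 eV at B3LYP-D3(BJ)/def2-SVP. The gap from the HOMO of partner B to the LUMO of partner A at B3LYP-D3(BJ)/def2-SVP, 6.3 eV, is smaller than the gap from the HOMO of partner A to the LUMO of partner B at B3LYP-D3(BJ)/def2-SVP, 6.9 eV.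

What does it cost to bring the two partners to their shapes at the transition state? On that cost, the electronic distortion energy of partner A at B3LYP-D3(BJ)/def2-SVP in the gas phase, 18.0 kcal/mol, is larger than that of partner B, 7.1 kcal/mol. The 18.0 kcal/mol of electronic energy to distort partner A, the 7.1 kcal/mol of electronic energy to distort partner B and the electronic interaction energy of -12.8 kcal/mol between them add up to the barrier of 12.3 kcal/mol in electronic energy above the separated molecules at B3LYP-D3(BJ)/def2-SVP in the gas phase. For the height of the step the calculation arrives at a barrier that comes to 23.1 kcal/mol in electronic energy above the complex of the two partners at ωB97M-V/def2-TZVP//B3LYP-D3(BJ)/def2-SVP in the gas phase. The blind forecast of 25.0 kcal/mol for the barrier in electronic energy above the complex of the two partners at ωB97M-V/def2-TZVP//B3LYP-D3(BJ)/def2-SVP in the gas phase turned out 1.9 kcal/mol too high, which counts as a hit.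

Now the geometry, one forming bond at a time. The optimised structure has an N6-C5 distance of 2.19 Å at the transition state. The forecast of 2.32 Å for N6-C5 turned out 0.13 Å too long, which counts as a hit. The other contact, at the far end of the azide chain, comes out with an N1-C9 distance of 2.18 Å. The forecast of 2.20 Å for N1-C9 turned out 0.02 Å too long, which counts as a hit.

Let us trace the same two contacts into the finished ring, which has an N6-C5 distance of 1.36 Å at the product end of the path and an N1-C9 distance of 1.37 Å. For the whole step, the calculation has a reaction energy of -68.8 kcal/mol in electronic energy between the minima at the two ends of the path at ωB97M-V/def2-TZVP//B3LYP-D3(BJ)/def2-SVP in the gas phase.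

The second half of your question is still open, so we need a measure of bonding as well as distance. Charges are IAO charges and bond orders are Wiberg bond orders in the IAO basis, at B3LYP-D3(BJ)/def2-SVP. Start with the atoms of the first contact. The azide end carries -0.25 e on N6 at the reactant end of the path and then -0.16 e on N6 at the transition state. Its alkyne counterpart carries -0.19 e on C5 at the reactant end of the path and then -0.16 e on C5 at the transition state.

Next come the bonds themselves. The bond order of N6-C5 at the transition state, 0.27, and that of N1-C9, 0.29, are about the same. Inside the two partners, the saddle point shows an N3-N1 bond order of 2.13 at the transition state and a C5-C9 bond order of 2.54. Along the path the bonds change in one stage. How far have the new bonds come? At the transition state, N1-C9 and N6-C5 are about equally far along, and the two forming bonds have made 22% of their change in bond order on average at the transition state. The blind forecast that the transition state would be early holds: this is an early transition state.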